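`Fc1c(F)c(F)c([C:4]([CH+][CH:9]=[CH2:7])=[CH2:5])c(F)c1F>>Fc1c(F)c(F)c([C:4]2=C[CH+:9][CH2:7][CH2:5]2)c(F)c1F`

`FC(F)(F)[C:4]([CH+][CH:9]=[CH2:7])=[CH2:5]>>FC(F)(F)[C:4]1=C[CH+:9][CH2:7][CH2:5]1`

Taken from left to right as drawn, the one reaction is a 4 pi electrocyclic ring closure of a pentadienyl cation and so is the other.

The single change between the two structures is the group on C4: a pentafluorophenyl ring in the pentafluorophenyl member, a trifluoromethyl group in the trifluoromethyl member. On the left-hand side of each reaction stands an open-chain cation with five carbons in a row: C5, C4, an unlabelled carbon bearing one hydrogen, C9 and C7. Both ends of this chain are methylene groups, C5 double-bonded to C4 and C7 double-bonded to C9, and the formal positive charge stands on the unlabelled carbon. On the right-hand side of each reaction stands a cation with a five-membered ring, built from the same five carbons. The bond that the right-hand side has and the left-hand side lacks is C7-C5, which joins the two ends of the chain; no bond breaks. C4-C5 drops to a single bond, and C7-C9 drops to a single bond. On the right-hand side a double bond links C4 with the unlabelled carbon, and the formal positive charge stands on C9. On the left-hand side the changed group is attached to C4, an inner carbon of the chain and one end of the C4-C5 double bond. On the right-hand side it is attached to C4 as a ring atom and one end of the ring double bond. On each side the group sits directly on an atom whose bonds change, one atom away from C5, an end of the new bond.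

Only the level changes; the reaction energies stay electronic and in the gas phase; reaction energies are ranked with their signs, the more negative being the lower, and not ranked at 1.0 kcal/mol or less apart; for both members the reaction energy is taken between the reactant and the product, each at its lowest located minimum, right-hand side less left-hand side; the same structures, those optimised at B3LYP-D3(BJ)/def2-SVP, are used at both levels.

The pentafluorophenyl member has a reaction energy of -34.4 kcal/mol at B3LYP-D3(BJ)/def2-SVP, the trifluoromethyl member one of -16.7 kcal/mol; the two differ by 17.7 kcal/mol, with the pentafluorophenyl member the lower.

At B3LYP-D3(BJ)/def2-TZVP the reaction energy of the pentafluorophenyl member is -31.3 kcal/mol and that of the trifluoromethyl member -14.6 kcal/mol; the two differ by 16.7 kcal/mol, with the pentafluorophenyl member the lower.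

Run the trifluoromethyl member's reaction forwards and the pentafluorophenyl member's backwards, on paper: the energy of that exchange is the trifluoromethyl member's reaction energy less the pentafluorophenyl member's.

The step from B3LYP-D3(BJ)/def2-SVP to B3LYP-D3(BJ)/def2-TZVP changes the reaction energy of the pentafluorophenyl member by +3.1 kcal/mol and that of the trifluoromethyl member by +2.1 kcal/mol; the difference was +17.7 kcal/mol and becomes +16.7 kcal/mol: a change of 1.0 kcal/mol.

From 31 reactions of this class 44 pairs were formed and counted: signs aside, the median is 2.1 kcal/mol for a reaction energy's shift and 0.6 kcal/mol for a difference's change, and 1.3 kcal/mol bounds the change in eight pairs out of ten; a lower member is named at B3LYP-D3(BJ)/def2-SVP in 42 pairs; at B3LYP-D3(BJ)/def2-TZVP that member stays lower in 40, gives way in none, and the call is too close in 2; this pair was itself counted.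

For a pair of the class that was not counted, the difference at B3LYP-D3(BJ)/def2-TZVP can be put equal to the one at B3LYP-D3(BJ)/def2-SVP, a rule that is off by 1.3 kcal/mol or less eight times out of ten; the ranking is kept in 40 of 42 ranked pairs; the 0.6 kcal/mol of a difference compares with 2.1 kcal/mol for a reaction energy on its own: at least double; whether either level is right in itself, these counts do not say.

Carried over unchanged, this pair's difference would be off by 1.0 kcal/mol, within the 1.3 kcal/mol allowed; at B3LYP-D3(BJ)/def2-SVP as at B3LYP-D3(BJ)/def2-TZVP, the lower reaction energy belongs to the pentafluorophenyl member.

How often such an estimate holds was counted on some computed cases of the class; for further cases it may hold less often.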